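`[BH3-:6][NH3+:1].N#Cc1ccc([C:2](C(F)F)=[O:8])cc1>>[BH2:6][NH2:1].N#Cc1ccc([C@@H:2](C(F)F)[OH:8])cc1`

`[BH3-:6][NH3+:1].COc1cccc([C:2](C(F)F)=[O:8])c1>>[BH2:6][NH2:1].COc1cccc([C@H:2](C(F)F)[OH:8])c1`

The two reactions shown share their class: either one, taken from left to right as drawn, is a transfer of two hydrogens from an amine borane to a carbonyl group.

Both reactions have the same amine borane on the left-hand side. In that molecule N1 carries H1 and a formal positive charge, B6 carries H6 and a formal negative charge, and the two atoms are joined to each other. The second molecule on each left-hand side is a ketone: C2 bears a double bond to O8, a difluoromethyl group and an aromatic ring. Two neutral molecules stand on each right-hand side. One is the boron-nitrogen compound, in which B6 and N1 are joined and each carries two hydrogens; the other is an alcohol. Two bonds are new, H1-O8 and C2-H6. Two are gone, H1-N1 and B6-H6. C2-O8 drops to a single bond, and C2 carries four different groups on the right-hand side. The one group that differs between the two reactions is the aromatic ring on C2: the 4-cyanophenyl member has a cyano group at the para position of that ring, and the 3-methoxyphenyl member has a methoxy group at the meta position. On both sides of either reaction this ring sits directly on C2, an atom whose bonds change. The cyano and methoxy substituents themselves stand further off, on the ring.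

Neither the level nor the medium changes: each number is a reaction energy at B3LYP-D3(BJ)/def2-SVP in the gas phase; right-hand side less left-hand side, taken between the separate, relaxed molecules of the two sides: that is either member's reaction energy; structures are not part of the comparison: reactants and products are those of B3LYP-D3(BJ)/def2-SVP, and so are the harmonic frequencies; lower means more negative or less positive, and a lower member is named only where the two differ by more than 1.0 kcal/mol; a molecule's zero-point-corrected energy takes in, beside the electronic energy, the energy that its harmonic vibrations keep at absolute zero. In electronic energy, -23.9 kcal/mol is computed as the reaction energy of the 4-cyanophenyl member, -22.0 kcal/mol as that of the 3-methoxyphenyl member; the difference comes to 1.9 kcal/mol, and the lower value belongs to the 4-cyanophenyl member. The 4-cyanophenyl member has a reaction energy of -22.7 kcal/mol in the zero-point-corrected energy, the 3-methoxyphenyl member one of -20.9 kcal/mol; the 4-cyanophenyl member's reaction energy is the lower of the two, by 1.8 kcal/mol. Subtracting the 4-cyanophenyl member's reaction energy from the 3-methoxyphenyl member's gives the energy of a formal exchange: the 3-methoxyphenyl member's reaction forwards, the 4-cyanophenyl member's backwards. As the kind of energy changes, the 4-cyanophenyl member's reaction energy shifts by +1.2 kcal/mol, the 3-methoxyphenyl member's by +1.1 kcal/mol; the difference reads +1.9 kcal/mol in electronic energy and +1.8 kcal/mol in the zero-point-corrected energy and so changes by 0.1 kcal/mol. For this class the count runs over 275 pairs, which draw on 255 reactions: a pair's difference changes by a median of 0.2 kcal/mol, against 1.6 kcal/mol for a reaction energy alone, both as sizes; in eight pairs out of ten the change is 0.4 kcal/mol or less; of 200 pairs with a lower member in electronic energy, that member is still the lower in the zero-point-corrected energy in 188, the other one in none, and the call is too close in 12; this pair is one of the pairs counted for the class. On a further pair from this class, the difference in electronic energy serves as the estimate in the zero-point-corrected energy, to within 0.4 kcal/mol eight times out of ten; the lower member stays the lower in 188 of 200 pairs that can be ranked; one reaction energy alone shifts by 1.6 kcal/mol in the median, at least double the 0.2 kcal/mol of a difference; whether the harmonic treatment is right in itself, these counts do not say. This pair: a change of 0.1 kcal/mol in the difference, within the 0.4 kcal/mol that covers eight pairs in ten; the 4-cyanophenyl member stays the lower member, in electronic energy and in the zero-point-corrected energy.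

How often such an estimate holds was counted on some computed cases of the class; for further cases it may hold less often.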